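The azide `N#CC[N:1]=[N+:2]=[N-:7]` bears a cyanomethyl group on N1, has N7 as its terminal atom and has N2 between them. The alkene `CNC(=O)[CH:6]=[CH2:3]` bears a methylamide group on C6, attached through the carbonyl carbon, while C3 is a terminal methylene carbon. The product as drawn is `CNC(=O)[C@H:6]1[N:1](CC#N)[N:2]=[N:7][CH2:3]1`. As drawn, from left to right, this step is a 1,3-dipolar cycloaddition of an azide to an alkene. Two bonds form: N1-C6 joins the substituted azide nitrogen to the amide-bearing carbon, and N7-C3 joins the terminal azide nitrogen to the methylene carbon. N1-N2 drops to a single bond, and C6-C3 drops to a single bond. The atoms N1, N2, N7, C3 and C6 make up a ring of five atoms in the product, where N1 has three single bonds, to N2, C6 and the cyanomethyl carbon. The formal positive charge on N2 and the formal negative charge on N7 of the azide are absent from the product. C6 is a stereocentre in the product, drawn as one configuration. At the saddle point the reacting atoms form a ring of five, and the carbonyl group on C6 is s-trans, with its oxygen on the side of its bond to C6 away from the double bond C6-C3. The geometries are those optimised in the gas phase, and a solvent model enters by single-point energies on them; the level is B3LYP-D3(BJ)/def2-SVP throughout, and the kind of energy is electronic; barriers are heights above the separated molecules. The barrier of this step is 11.9 kcal/mol in a conductor-like polarizable continuum model of acetonitrile, 10.2 kcal/mol in the SMD (solvation model based on density) continuum model of acetonitrile; the shift with the change of model is -1.7 kcal/mol. With 647 steps of this class counted, the barrier shifts by a median of -1.4 kcal/mol, in eight of ten steps by -1.7 kcal/mol to -1.0 kcal/mol; this step belongs to those counted and lies at the lower edge of that span. Should a further step of the class come up, take 1.4 kcal/mol off its barrier in the conductor-like model of acetonitrile to estimate the one in the SMD model of acetonitrile; that estimate has a margin of 0.4 kcal/mol, the span's greatest distance from the median; the margin takes up the spread of the shift: how near a continuum model comes to a real solvent is another matter. Worked through for this step, 11.9 kcal/mol less 1.4 kcal/mol equals 10.5 kcal/mol, and the calculation in the SMD model of acetonitrile has 10.2 kcal/mol, a distance of 0.3 kcal/mol, inside the margin; the barrier in the conductor-like model of acetonitrile, left as it is, lies 1.7 kcal/mol from the value computed in the SMD model of acetonitrile.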